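`CC[CH:4]=[N+:5]=[N-:8].c1coc([C:6]#[N:9])n1`

I start with the ring where the bonds change: C4, N5, N8, N9 and C6, five atoms. Here is the step as drawn for one member: `CC[CH:4]=[N+:5]=[N-:8].c1coc([C:6]#[N:9])n1>>CC[C@@H:4]1[N:5]=[N:8][N:9]=[C:6]1c1ncco1`. C4, N5 and N8 come from `CC[CH:4]=[N+:5]=[N-:8]`. C6 and N9 come from the other partner. Two bonds form, C4-C6 and N8-N9.

Now the change. In this member the partner is `[N:9]#[C:6]c1ncco1`, and C6 carries an oxazol-2-yl group. In the other member the partner is `[N:9]#[C:6]C1OCCO1`, and C6 carries a 1,3-dioxolan-2-yl group. Nothing else differs. In the oxazol-2-yl group, the carbon bonded to C6 also bears a ring oxygen and a ring nitrogen. In the 1,3-dioxolan-2-yl group, that carbon bears two ring oxygens and a hydrogen. C6 is one end of a new bond. The varied group sits directly on a reacting atom.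

What does this swap do to the barrier? What does it do at the new bond on C6, and at the new bond across the ring? Where does the step end?

I fix the energies now: unless something else is named, an energy here is an electronic energy at ωB97M-V/def2-TZVP on geometries from B3LYP-D3(BJ)/def2-SVP in the gas phase and a barrier is counted from the separated molecules. In the calculation, from the 1,3-dioxolan-2-yl member to the oxazol-2-yl member the barrier in electronic energy above the separated molecules at ωB97M-V/def2-TZVP//B3LYP-D3(BJ)/def2-SVP in the gas phase goes down by 3.9 kcal/mol, from 14.2 kcal/mol to 10.3 kcal/mol.

Next, the two transition states. I fix the bond measure too: bond orders are Wiberg bond orders in the IAO basis, at B3LYP-D3(BJ)/def2-SVP. The group stands on C6. The bond to ask about next is C4-C6, and then N8-N9. Which of the two has come further in the 1,3-dioxolan-2-yl member? C4-C6 is further along than N8-N9 at the transition state of the 1,3-dioxolan-2-yl member. And in the oxazol-2-yl member? At the transition state of the oxazol-2-yl member, N8-N9 is less advanced than C4-C6.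

I set the two saddle points side by side: the two members are about the same in the C4-C6 distance, the N8-N9 distance, the mean share of their change in bond order that the two forming bonds have made and the synchronicity, all at the transition state. Where on the path do they stand? The transition state is early in both members.

Now the end of the step. The oxazol-2-yl product is `CC[C@@H]1N=NN=C1c1ncco1`, and its partner is `CC[C@H]1N=NN=C1C1OCCO1`. For these two products, the reaction energy in electronic energy between the separate, relaxed molecules of the two sides at ωB97M-V/def2-TZVP//B3LYP-D3(BJ)/def2-SVP in the gas phase for the 1,3-dioxolan-2-yl member, -21.0 kcal/mol, is higher than that for the oxazol-2-yl member, -25.2 kcal/mol.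

One last pair of barriers. The barrier in electronic energy above the separated molecules at B3LYP-D3(BJ)/def2-SVP in the gas phase for the 1,3-dioxolan-2-yl member, 10.0 kcal/mol, is higher than that for the oxazol-2-yl member, 7.4 kcal/mol.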